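`COC(=O)[C@@:1]12C[C@@H](C(F)(F)F)[C@@H:6]([CH:4]=[CH:2]1)[O:9][C:5]2=O`

C1 carries the methyl ester group and is a quaternary bridgehead: besides the ester carbon it is bonded to C2, to C5 and to a ring methylene group. C6, the other bridgehead, bears one hydrogen and is bonded to C4, to O9 and to the ring carbon that carries the trifluoromethyl group. That trifluoromethyl group therefore sits on the carbon next to C6, and the methylene group lies between that carbon and C1. C5 bears a carbonyl oxygen and sits between C1 and O9. C2 and C4 are the two alkene carbons, each with one hydrogen. The whole reaction as drawn: `COC(=O)[C@@:1]12C[C@@H](C(F)(F)F)[C@@H:6]([CH:4]=[CH:2]1)[O:9][C:5]2=O>>COC(=O)[C:1]1=[CH:2][CH:4]=[CH:6][C@H](C(F)(F)F)C1.O=[C:5]=[O:9]`. As drawn, from left to right, this step is a retro-Diels-Alder loss of carbon dioxide from the bicyclic adduct of a 2-pyrone and an alkene.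

Reading the reactant as a cage helps: the bridgeheads C1 and C6 are joined by three bridges of two atoms each. These are the alkene C2 and C4, the lactone unit C5 and O9, and the saturated pair made of the methylene carbon and the carbon with the trifluoromethyl group. Any two of these bridges close a ring of six atoms.

Two bonds break: C1-C5 and C6-O9. Both belong to the lactone bridge, which leaves as carbon dioxide, with C5 as its carbon and O9 as one of its oxygens. O9-C5 rises to a double bond in that molecule, beside the carbonyl that C5 already has. In the part that stays, C2-C4 drops to a single bond, while C1-C2 rises to a double bond and C4-C6 rises to a double bond. C2 and C4 end up as the inner pair of a conjugated diene. The ester group stands on C1, one end of that diene. C6, the other end, keeps its hydrogen and stays bonded to the carbon with the trifluoromethyl group. The product ring holds six atoms: the four diene carbons and the old saturated bridge. C1 and C6 are stereocentres in the reactant and are no longer stereocentres in the diene, whereas the carbon with the trifluoromethyl group remains one. The transition state in the calculation is s-cis: the oxygen of the non-reacting carbonyl group on C1 lies on the same side of its bond to C1 as the forming double bond C1-C2.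

A bond's progress is the share made of its change in Wiberg bond order from end to end of the path; the energies, electronic, in the gas phase, at B3LYP-D3(BJ)/def2-SVP, count from the minimum at the reactant end of the path. 29.6 kcal/mol up to the saddle point, -15.5 kcal/mol from end to end of the path. The saddle point in numbers: C1-C5 1.84 Å (bond order 0.54) and C6-O9 2.11 Å (bond order 0.30). The 246 steps of its class, computed alike, have a median of 54% for how far the two breaking bonds have come at the saddle point, and eight of ten lie between 53% and 55%; here it is 54% on the mean: this step lies at that median. Halved at the median of their reaction energies, -9.5 kcal/mol, these steps show a median of 54% at the saddle points of the more downhill half and of 54% in the other half: within a point of each other: in this class the two halves do not part; this step is of the more downhill half. Beside two other classes computed alike, from the most downhill on, each with its median reaction energy and the median of how far the bonds have come at its saddle points: a 1,5-electrocyclisation of an N-vinyl nitrile imine, 108 steps: -39.9 kcal/mol, 26%; this step's class, 246 steps: -9.5 kcal/mol, 54%; a cheletropic loss of carbon monoxide from a cyclic ketone to a diene, 389 steps: +28.9 kcal/mol, 58%. Over the steps of this step's class the bond in C1-C5's place is the further along at the saddle point in 0 of every 100, the one in C6-O9's place in 100; in 0 the two are level or no call can be made; in this step C6-O9 is the further along. Eight of ten or more of the steps of this step's class keep within one point of its median; allow for as much on a next step of the class. At the more reliable ωB97M-V/def2-TZVP the median reaction energy for the 1,5-electrocyclisation of an N-vinyl nitrile imine would be about -51 kcal/mol in place of -39.9 kcal/mol.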